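Which bonds form and break in each of two reactions, and what does the calculation give for the climb from each reactant to its saddle point?

The first reaction is `[H]/N=C(/[CH:7]=[O:11])[CH2:3][C:14](=O)[N:8]=C>>[H]/N=C1/[C@H:7]([OH:11])[N+:8](=C)[C:14]([O-])=[CH:3]1`. Two bonds form here: C7-N8 forms and O11-H3 forms, while C3-H3 breaks. H3 leaves carbon C3 and ends on oxygen O11. C7-O11 drops to a single bond, as does the bond from C14 to its oxygen, and C3-C14 rises to a double bond. The reacting atoms C3, H3, O11, C7, N8 and C14 form a ring of six atoms at the transition state.

The reactant is an open chain. At one end stands a formyl group, with carbon C7 doubly bonded to oxygen O11. C7 is attached to an imine carbon, which is doubly bonded to a nitrogen that carries a hydrogen. The imine carbon is joined to the methylene carbon C3, which carries H3. C3 is attached to the carbonyl carbon C14, and C14 is bonded to nitrogen N8. N8 is doubly bonded to a terminal methylene group, and there the chain ends.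

The drawn product has a five-membered ring, made of C7, N8, C14, C3 and the imine carbon. C7 now bears a hydroxyl group, which is O11 with the former H3 on it. N8 keeps its double bond to the terminal methylene group and carries a formal positive charge. C14 bears an oxygen with a formal negative charge. The imine group stands outside the ring. New at the end of the first reaction are a ring, a hydroxyl group, a carbon-carbon double bond inside the ring and a pair of formal charges.

The second reaction is `C=[C:6]=[CH:12]C/[C:13](C)=[CH:1]/O>>C=[C:6]1[CH:12]2C[C:13]2(C)[CH:1]1O`. Here C13-C12 forms and C1-C6 forms, and no bond breaks. C13-C1 drops to a single bond, and C12-C6 drops to a single bond. The reacting atoms C13, C12, C6 and C1 form a ring of four atoms at the transition state.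

This reactant is also an open chain, with two groups of double bonds. At one end stands an allene: a terminal methylene carbon doubly bonded to C6, and C6 doubly bonded to C12. C12 is attached to a linking methylene group, which leads on to C13. C13 bears a methyl group and is doubly bonded to C1. C1 bears a hydroxyl group, and this end of the chain is an enol.

In the drawn product, C6, C12, C13 and C1 make up a four-membered ring. C12, C13 and the linking methylene carbon make up a three-membered ring. The two rings share the new bond C13-C12. C6 keeps its double bond to the terminal methylene carbon, outside the rings, and the hydroxyl group on C1 and the methyl group on C13 stay in place.

Side by side, the two drawings share a plan: an open chain goes to a product with a new ring, and two bonds form in each. They part on what those bonds join. In the first reaction one new bond joins carbon to nitrogen and the other joins oxygen to hydrogen; in the second reaction both join carbon to carbon. The first product holds one ring and a pair of formal charges, the second product two rings and no charges. The first reactant carries two nitrogen atoms and two oxygen atoms, the second reactant one oxygen atom beside its carbon and hydrogen. The hydrogens of the first reactant sit on the imine nitrogen, on C7, on C3 and on the terminal methylene carbon. Those of the second reactant sit on its two methylene carbons, on C12, on the methyl group, on C1 and on the hydroxyl oxygen.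

Across the two drawings, one or more of the bonds that form or break in the first reaction end at a hydrogen atom, in the second reaction none does; both start from one molecule and end as one; the two are paired because their electronic barriers lie within 5.0 kcal/mol, their heavy atoms within three, they share no molecule and are not of one class. Each barrier is counted from the minimum at the reactant end of the path; all stand at ωB97M-V/def2-TZVP on geometries from B3LYP-D3(BJ)/def2-SVP in the gas phase. A frequency calculation at B3LYP-D3(BJ)/def2-SVP gives the zero-point and thermal terms; the temperature is 298.15 K.

The barrier of the first reaction, kind by kind, in kcal/mol: 45.3 (electronic energy), 42.9 (with zero-point energy), 42.2 (enthalpy), 44.6 (free energy, harmonic, 1 atm), 43.9 (free energy, low modes after Grimme, 1 M).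

The barrier of the second reaction, kind by kind, in kcal/mol: 41.1 (electronic energy), 40.2 (with zero-point energy), 39.3 (enthalpy), 42.2 (free energy, harmonic, 1 atm), 41.4 (free energy, low modes after Grimme, 1 M).

From 1 atm to 1 M neither free-energy barrier moves: in each reaction one species becomes one saddle point. Apart from the standard state, the last step moves the first reaction's barrier by about -0.7 and the second's by about -0.7 kcal/mol: the low modes' treatment after Grimme.

In electronic energy the first reaction's barrier is the higher by 4.2 kcal/mol, in free energy (low modes after Grimme, 1 M) by 2.5 kcal/mol: the gap has shrunk by 1.7 kcal/mol. Zero-point energy gives -1.5, the step to enthalpy +0.2, the step to free energy -0.5 and the last step +0.1 kcal/mol to the first reaction's barrier less the second's; a plus raises the first reaction's barrier against the second's. The largest of the four parts is that of zero-point energy; that step leads in 74 of every 100 pairs of this kind (a hydrogen at the changing bonds in one reaction alone; both from one molecule to one) chosen as this one is, computed alike, in which one step leads at all. Adding zero-point energy moves the first reaction's barrier by -2.4 and the second reaction's by -0.9 kcal/mol: the first reaction's step is the lower.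

C3-H3 sits on the methylene carbon of the open chain, right beside the carbonyl carbon C14. As drawn, the first reaction starts with six bonds to hydrogen, the second with ten. The first reaction has six modes above 2,500 cm-1 in the reactant and five at the saddle point; the second has ten and ten; in both the first count equals the number of bonds to hydrogen atoms; in the first reaction one bond to hydrogen breaks, C3-H3, and one such mode is missing at the saddle point; in the second reaction none breaks and none is missing. The modes above 2,500 cm-1 move the first reaction's barrier by -3.9 and the second's by -0.3 kcal/mol: the first reaction's part is the lower; all other modes together move the first's by +1.5 and the second's by -0.6 kcal/mol. As in 79 of 100 pairs of this kind, the reaction with a hydrogen among the atoms whose bonds form or break has the lower zero-point step; this share is counted over all pairs of the kind, and asks only which zero-point step is the lower. In the first reaction one stretch of a bond to hydrogen, a mode above 2,500 cm-1, is there in the reactant and not at the saddle point: that of the bond that breaks; its zero-point energy comes off the barrier; the modes above 2,500 cm-1 put 3.6 kcal/mol between the two zero-point steps, and all other modes together close 2.1 kcal/mol of that gap again.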